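Here is the step on the board: `[H]/N=C(\C)[N:1]=[C:2]=O.[H][H]>>[H]/N=C(\C)[NH:1][CH:2]=O`. On the left, N1 carries a carbon that bears a methyl group and a doubly bonded nitrogen with its own hydrogen. N1 is also doubly bonded to C2, and C2 is doubly bonded to an oxygen, with no other neighbour. The partner is a bare hydrogen molecule, with no group on it at all.

Now we read across to the product. Ha-Hb breaks. C2-Hb forms, N1-Ha forms, and N1-C2 drops to a single bond. The oxygen stays on C2, and the methyl-bearing carbon stays on N1. At the saddle point the reacting atoms N1, C2, Hb and Ha form a ring of four atoms.

The saddle point and the minima on both sides are optimised at B3LYP-D3(BJ)/def2-SVP, and each of the other levels is a single point on those geometries. How high does this saddle point stand above the separated molecules? And how far apart do the numbers lie from level to level, with M06-2X/def2-TZVP and ωB97M-V/def2-TZVP beside the geometry's own level?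

Before any energy goes on the board, the level is B3LYP-D3(BJ)/def2-SVP in the gas phase and the energies are given in electronic energy, unless something else is named; a barrier is counted from the separated molecules.

We take the shifts first. Set against B3LYP-D3(BJ)/def2-SVP, M06-2X/def2-TZVP//B3LYP-D3(BJ)/def2-SVP raises the barrier, counted from the separated molecules, by 4.4 kcal/mol, both in electronic energy in the gas phase. Then the second shift. Set against B3LYP-D3(BJ)/def2-SVP, ωB97M-V/def2-TZVP//B3LYP-D3(BJ)/def2-SVP raises the barrier, counted from the separated molecules, by 2.3 kcal/mol, both in electronic energy in the gas phase.

Now we write up the barriers themselves, in the same order of levels. With the saddle point and the minima on both sides kept as optimised at B3LYP-D3(BJ)/def2-SVP, the barrier in electronic energy above the separated molecules in the gas phase comes to 57.5 kcal/mol at B3LYP-D3(BJ)/def2-SVP, 62.0 kcal/mol at M06-2X/def2-TZVP and 59.8 kcal/mol at ωB97M-V/def2-TZVP.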